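Put yourself in the forecaster's seat. What could it see? The drawn structures, the list of bonds that change, and the method to be used. What could it not see? Any number from the calculation.

The reactant is `N/[CH:4]=[CH:9]\C[C:3](=O)[NH2:7]` and the product is `N[CH:4]([C@H:9]1C[C:3]1=O)[NH2:7]`. You can read the changes straight off these two drawings. The amide nitrogen N7 is bonded to the carbonyl carbon C3 at the start, and C3-N7 breaks. The same nitrogen ends up on C4, where N7-C4 forms. C3 turns to the other alkene carbon, and C3-C9 forms, which closes a three-membered ring that holds the carbonyl carbon. C4 now carries two amino groups. The four reacting atoms C3, N7, C4 and C9 make up a ring of four at the transition state.

How did the forecaster reason from there? The forecaster argued that the product would be an uncomfortable molecule, with a carbonyl carbon forced into a three-membered ring. It reasoned that the amide would give up its conjugation once the nitrogen left, and that the conjugation of the other amino group with the alkene would go as well. The forecaster concluded that the transition state should lie late and look like the product. For the geometry, it expected the new ring bond to be already fairly short, and it expected the old amide bond to be substantially stretched. For the barrier, the forecaster pictured a compact, sharply bent arrangement with three bonds reorganising at once, and it thought that this should be costly.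

Now the geometry of the saddle point. The calculation gives lengths of 2.07 Å for C3-C9 and 1.69 Å for N7-C4 and 1.55 Å for C3-N7 at the transition state. For reference, the amide bond starts from a C3-N7 distance of 1.36 Å at the reactant end of the path, and the ring bond ends at a C3-C9 distance of 1.47 Å at the product end of the path.

How far has each bond come? A word on the measures: the bond orders are of Wiberg's kind, in the IAO basis and the charges are IAO charges, at B3LYP-D3(BJ)/def2-SVP. By that count, N7-C4 has covered 68% of the way to its product bond order at the transition state, while C3-C9 has covered 34% of the way to its product bond order and C3-N7 has covered 35% of the way to its product bond order. The calculation also finds that on average the three forming and breaking bonds stand at 46% of their change in bond order. As for the course of the path, the path runs in two stages through a single transition state, with no minimum between them.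

How high is the climb? On the convention, what follows is electronic energy at ωB97M-V/def2-TZVP on geometries from B3LYP-D3(BJ)/def2-SVP in the gas phase wherever nothing else is named, with each barrier counted from the minimum at the reactant end of the path. The calculation gives a barrier of 76.0 kcal/mol in electronic energy above the minimum at the reactant end of the path at ωB97M-V/def2-TZVP//B3LYP-D3(BJ)/def2-SVP in the gas phase.

You can now go through the guesses one at a time. On the ring bond, the blind forecast of 1.95 Å for C3-C9 at the transition state came out 0.12 Å too short, which counts as a hit. On the amide bond, the forecast of 2.05 Å for C3-N7 came out 0.50 Å too long. On the place of the saddle point, the blind forecast that the transition state would be late does not hold: this is a central transition state. On the energy, the blind forecast of 62.0 kcal/mol for the barrier in electronic energy above the minimum at the reactant end of the path at ωB97M-V/def2-TZVP//B3LYP-D3(BJ)/def2-SVP in the gas phase came out 14.0 kcal/mol too low.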